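`C/[N:7]=[N+:8](\C)[N-:2]C1CCC1.FC(F)(F)[C:5]#[CH:4]`

Two bonds have to be made, N7-C5 and N2-C4, and we put them on the board with the step itself: `C/[N:7]=[N+:8](\C)[N-:2]C1CCC1.FC(F)(F)[C:5]#[CH:4]>>C[N:7]1[N:8](C)[N:2](C2CCC2)[CH:4]=[C:5]1C(F)(F)F`. The step drawn here, read from left to right, is a 1,3-dipolar cycloaddition of an azimine to an alkyne.

Let us take the structures slowly. N7, N8 and N2 stand as three nitrogens in a row. N7 carries a methyl group and a double bond to N8; N8 carries a methyl group and the formal positive charge; N2 carries the cyclobutyl group and the formal negative charge. Across from them we draw the alkyne, where C4 bears the hydrogen and C5 bears the trifluoromethyl group. So N7 ends up on the carbon with the trifluoromethyl group, and N2 on the carbon with the hydrogen. No drawn bond breaks. N7-N8 drops to a single bond, and C5-C4, triple on the left of the arrow, is double on the right. At the saddle point the reacting atoms form a ring of five atoms.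

That saddle point and the minima on both sides are optimised at B3LYP-D3(BJ)/def2-SVP, and every other level here is a single point on those geometries. How high is the barrier at each level? What does the reaction energy come to at each? And how far does each single point stand from the geometry's own level?

The level is B3LYP-D3(BJ)/def2-SVP in the gas phase and the energies are given in electronic energy, unless something else is named; a barrier is counted from the separated molecules. For the saddle point as optimised, the calculation gives a barrier in electronic energy above the separated molecules at B3LYP-D3(BJ)/def2-SVP in the gas phase that comes to 6.1 kcal/mol. The first single point assigns this saddle point a barrier in electronic energy above the separated molecules at B3LYP/6-31G(d)//B3LYP-D3(BJ)/def2-SVP in the gas phase that comes to 14.0 kcal/mol. From the second we read a barrier in electronic energy above the separated molecules at M06-2X/6-311+G(d,p)//B3LYP-D3(BJ)/def2-SVP in the gas phase that comes to 8.1 kcal/mol. The third assigns a barrier in electronic energy above the separated molecules at M06-2X/def2-TZVP//B3LYP-D3(BJ)/def2-SVP in the gas phase that comes to 11.1 kcal/mol.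

Now we turn to the other end of the path, the product `CN1C(C(F)(F)F)=CN(C2CCC2)N1C`. On the optimised minima we write down a reaction energy of -63.1 kcal/mol in electronic energy between the separate, relaxed molecules of the two sides at B3LYP-D3(BJ)/def2-SVP in the gas phase. The first single point returns a reaction energy of -53.8 kcal/mol in electronic energy between the separate, relaxed molecules of the two sides at B3LYP/6-31G(d)//B3LYP-D3(BJ)/def2-SVP in the gas phase, and the second a reaction energy of -62.5 kcal/mol in electronic energy between the separate, relaxed molecules of the two sides at M06-2X/6-311+G(d,p)//B3LYP-D3(BJ)/def2-SVP in the gas phase. The third returns a reaction energy of -59.6 kcal/mol in electronic energy between the separate, relaxed molecules of the two sides at M06-2X/def2-TZVP//B3LYP-D3(BJ)/def2-SVP in the gas phase.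

That leaves the shifts in the barrier, taken in the same order. For the first single point, going from B3LYP-D3(BJ)/def2-SVP to B3LYP/6-31G(d)//B3LYP-D3(BJ)/def2-SVP, in electronic energy in the gas phase, raises the barrier, counted from the separated molecules, by 7.9 kcal/mol. For the second, going from B3LYP-D3(BJ)/def2-SVP to M06-2X/6-311+G(d,p)//B3LYP-D3(BJ)/def2-SVP, in electronic energy in the gas phase, raises the barrier, counted from the separated molecules, by 2.1 kcal/mol. And for the third, going from B3LYP-D3(BJ)/def2-SVP to M06-2X/def2-TZVP//B3LYP-D3(BJ)/def2-SVP, in electronic energy in the gas phase, raises the barrier, counted from the separated molecules, by 5.1 kcal/mol.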